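`C[C@@:3]1(c2ccc(C#N)cc2)[CH2:2][C:4](=O)[O:6]1`

The one position that varies in this series is the group on C3, and the groups tried there are 4-cyanophenyl, 4-(methoxycarbonyl)phenyl, propyl and 3-chlorophenyl. The other group on that carbon is a methyl in every member. The four reactants, in that order, are `C[C@@:3]1(c2ccc(C#N)cc2)[CH2:2][C:4](=O)[O:6]1`, `COC(=O)c1ccc([C@:3]2(C)[CH2:2][C:4](=O)[O:6]2)cc1`, `CCC[C@@:3]1(C)[CH2:2][C:4](=O)[O:6]1` and `C[C@@:3]1(c2cccc(Cl)c2)[CH2:2][C:4](=O)[O:6]1`. Each of them is a lactone with a ring of four atoms. Going round that ring, C3 is bonded to C2, C2 to the carbonyl carbon C4, C4 to O6, and O6 back to C3.

All members undergo the same reaction, which for the 4-cyanophenyl member runs `C[C@@:3]1(c2ccc(C#N)cc2)[CH2:2][C:4](=O)[O:6]1>>C[C:3](c1ccc(C#N)cc1)=[CH2:2].O=[C:4]=[O:6]`. In every member C2-C4 and C3-O6 break. C2-C3 rises to a double bond, and O6-C4 rises to a double bond as well. The ring thus comes apart into carbon dioxide, `O=[C:4]=[O:6]`, and an alkene. No hydrogen changes its place, and the carbonyl oxygen on C4 stays there and becomes the second oxygen of the carbon dioxide. The varied group stays on C3, which keeps its methyl, while C2 becomes the methylene end of the alkene. The alkenes are `[CH2:2]=[C:3](C)c1ccc(C#N)cc1`, `[CH2:2]=[C:3](C)c1ccc(C(=O)OC)cc1`, `[CH2:2]=[C:3](C)CCC` and `[CH2:2]=[C:3](C)c1cccc(Cl)c1`. Each reactant is drawn as one enantiomer at C3, and that stereocentre is gone in the alkene.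

What differs sits directly on a reacting atom. C3 is the carbon that parts from O6, and the varied group is bonded to it. As drawn, the members fall into two sets. In three of them a benzene ring is bonded directly to C3, and the double bond that emerges between C2 and C3 stands on that benzene ring. In the propyl member a saturated chain of three carbons takes that place. Within the three aryl members, the place of the substituent differs. The 4-cyanophenyl and 4-(methoxycarbonyl)phenyl members carry a cyano group and an ester group para to the bond to C3, and the 3-chlorophenyl member carries a chlorine meta to it. None of these three substituents touches a reacting atom.

Two questions stand open. How high is the barrier in each member, and how wide is the gap between the members? And which other quantity changes from member to member along with the barrier?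

As to the energies, what follows is electronic energy at ωB97M-V/def2-TZVP on geometries from B3LYP-D3(BJ)/def2-SVP in the gas phase wherever nothing else is named, with each barrier counted from the reactant at its lowest located minimum. The 4-cyanophenyl and 4-(methoxycarbonyl)phenyl members both carry their substituent para. In the calculation, the barrier in electronic energy above the reactant at its lowest located minimum at ωB97M-V/def2-TZVP//B3LYP-D3(BJ)/def2-SVP in the gas phase for the 4-cyanophenyl member, 39.2 kcal/mol, and that for the 4-(methoxycarbonyl)phenyl member, 38.5 kcal/mol, are about the same. The other pair sets the chain beside the meta chlorine, and here the computed result is that the barrier in electronic energy above the reactant at its lowest located minimum at ωB97M-V/def2-TZVP//B3LYP-D3(BJ)/def2-SVP in the gas phase for the propyl member, 38.0 kcal/mol, and that for the 3-chlorophenyl member, 38.2 kcal/mol, are about the same. Over the four members the calculation arrives at a range of 1.2 kcal/mol between the lowest and the highest value of the barrier in electronic energy above the reactant at its lowest located minimum at ωB97M-V/def2-TZVP//B3LYP-D3(BJ)/def2-SVP in the gas phase in the series.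

Does the reaction energy change along with the barrier? Each side of the reaction is needed for this, the lactone on one and the alkene with carbon dioxide on the other. From the relaxed molecules, in rising order of the reaction energy in electronic energy between the separate, relaxed molecules of the two sides at ωB97M-V/def2-TZVP//B3LYP-D3(BJ)/def2-SVP in the gas phase: the 4-cyanophenyl member, -7.7 kcal/mol, and the 3-chlorophenyl member, -7.1 kcal/mol, and the 4-(methoxycarbonyl)phenyl member, -7.1 kcal/mol, about the same; the propyl member, -5.1 kcal/mol.

The next place to look is the transition state, at the two bonds that break. For the terms used from here on, charges are IAO charges and bond orders are Wiberg bond orders in the IAO basis, at B3LYP-D3(BJ)/def2-SVP. Where on the path does the transition state lie? The calculation finds that the transition state is central in all four members. Which of the two breaking bonds has come further? C3-O6 is further along than C2-C4 at the transition state of the 4-cyanophenyl member, and C3-O6 is further along than C2-C4 at the transition state of the 4-(methoxycarbonyl)phenyl member. In the optimised structures, at the transition state of the propyl member, C2-C4 is less advanced than C3-O6, and at the transition state of the 3-chlorophenyl member, C3-O6 is further along than C2-C4.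

How long is each of these bonds at that point? For the bond at the carbon that bears the varied group, in rising order of the length of C3-O6 at the transition state: the propyl member, 2.20 Å, and the 4-cyanophenyl member, 2.22 Å, and the 4-(methoxycarbonyl)phenyl member, 2.23 Å, about the same; the 3-chlorophenyl member, 2.27 Å. The optimised structures have a C2-C4 distance of 1.73 Å at the transition state of the 4-cyanophenyl member and a C2-C4 distance of 1.73 Å at the transition state of the 4-(methoxycarbonyl)phenyl member. The remaining pair of structures has a C2-C4 distance of 1.76 Å at the transition state of the propyl member and a C2-C4 distance of 1.70 Å at the transition state of the 3-chlorophenyl member.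

One quantity remains, the charge, and the place to ask about it is the atom that carries the varied group. What charge does C3 hold at the transition state? In the calculation, in rising order of the charge on C3 at the transition state: the 3-chlorophenyl member, 0.24 e, and the 4-(methoxycarbonyl)phenyl member, 0.24 e, and the 4-cyanophenyl member, 0.24 e, about the same; the propyl member, 0.28 e. And its ring neighbour C2, the future methylene end? The calculation has C2 with a charge of -0.37 e at the transition state of the 4-cyanophenyl member and C2 with a charge of -0.37 e at the transition state of the 4-(methoxycarbonyl)phenyl member. Next come C2 with a charge of -0.38 e at the transition state of the propyl member and C2 with a charge of -0.36 e at the transition state of the 3-chlorophenyl member.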